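Groups on the reacting atoms, read off the drawing of `CC[C:8]#[N+:9][N-:7]C.CO[C:1]#[CH:6]>>CC[c:8]1[n:9][n:7](C)[c:1](OC)[cH:6]1`: an ethyl group sits on C8, a methyl group on N7, a methoxy group on C1 and a single hydrogen on C6, while N9 carries no substituent. C8, N9 and N7 make a chain of three atoms. C8 is triple-bonded to N9, N9 is single-bonded to N7, N9 carries the formal plus charge and N7 the formal minus charge. The other partner is a terminal alkyne with its triple bond between C1 and C6, and the methoxy oxygen is attached directly to C1. So the chain has two ends, C8 and N7, and the alkyne has two carbons, C1 and C6.

The product `CC[c:8]1[cH:6][c:1](OC)[n:7](C)[n:9]1` tells which end meets which carbon. Its ring runs C8, N9, N7, C1, C6 and back to C8, a pyrazole with five ring atoms. Two new bonds are needed to close it: C8-C6 forms and N7-C1 forms. Nothing breaks outright as drawn, and the formal charges of the chain are gone in the product. Every group stays on its atom, so the methoxy-bearing C1 is now bonded to the methyl-bearing N7, and the hydrogen-bearing C6 stands between C1 and the ethyl-bearing C8. N9 still carries no substituent and remains bonded to C8 and N7. At the saddle point of this step the reacting atoms form a ring of five atoms.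

How high is that saddle point?

No structure was relaxed in a solvent: each number there rests on single points at the gas-phase geometries and is set against the gas phase; energies are electronic, at B3LYP-D3(BJ)/def2-SVP, the barrier counted from the complex of the two partners; 0.5 kcal/mol or less counts as about the same. For this step the calculation gives a barrier of 9.9 kcal/mol in the gas phase. For acetonitrile, the conductor-like model raises the barrier by 0.7 kcal/mol; SMD raises it by 0.9 kcal/mol. For toluene, the conductor-like model raises the barrier by 0.4 kcal/mol; SMD raises it by 0.5 kcal/mol: both count as about the same as in the gas phase. In the conductor-like model the barrier comes out about the same in acetonitrile and in toluene: 0.3 kcal/mol apart. The charges are IAO charges. The labelled atoms are C8, N9 and N7 of the chain and C1 and C6 of the alkyne; at them C8-C6 and N7-C1 form, and N9-N7, C8-N9 and C6-C1 go down in bond order. Signs aside, the labelled atoms bear 0.12 e less charge at the transition state than at the reactant end of the path. In every 100 steps computed alike whose labelled atoms bear over 0.10 e less charge, signs aside, at the transition state, acetonitrile in the conductor-like model lowers the barrier in 31, raises it in 33 and leaves it about the same in 36: this step belongs to the 33 with the higher barrier; in SMD acetonitrile raises this step's barrier.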